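`COC(=O)[N-:5]/[N+:6](C)=[N:2]/C.C[CH:1]=[CH2:8]>>COC(=O)[N:5]1[N:6](C)[N:2](C)[CH2:8][C@@H:1]1C`

`CCOC(=O)[N-:5]/[N+:6](C)=[N:2]/C.C[CH:1]=[CH2:8]>>CCOC(=O)[N:5]1[N:6](C)[N:2](C)[CH2:8][C@@H:1]1C`

Read from left to right, both reactions drawn here are of one class: each is a 1,3-dipolar cycloaddition of an azimine to an alkene.

Same in the methoxycarbonyl member and the ethoxycarbonyl member: the alkene is propene, with C1 as the carbon carrying the methyl group and C8 as the methylene end, and the azimine is a chain of three nitrogens, N5, N6 and N2. N6 is the middle atom; it has a methyl group and the formal plus charge. N2 is doubly bonded to N6 and has a methyl group too. N5 has the formal minus charge and carries the ester group.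

Two bonds form: N2-C8 and N5-C1. N2-N6 drops to a single bond, and C8-C1 drops to a single bond. No bond breaks as drawn.

The one group that changes stands on N5: methoxycarbonyl in the methoxycarbonyl member, ethoxycarbonyl in the ethoxycarbonyl member. N5 is an atom that gains a bond, so the group is attached directly to an end of the dipole. The methyl or ethyl group itself sits on the ester oxygen, further off.

Each product is a saturated five-membered ring of N5, N6, N2, C8 and C1, a triazolidine. N5 still carries the ester group, N6 and N2 their methyl groups, and C1, now a stereocentre, its methyl group.

Every barrier below is an electronic energy at B3LYP-D3(BJ)/def2-SVP; for either member a barrier is the height above the separated molecules; both media use one set of geometries, optimised in the gas phase; gaps of 1.0 kcal/mol or less are left uncalled.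

The barriers in the gas phase are 5.8 kcal/mol for the methoxycarbonyl member and 5.3 kcal/mol for the ethoxycarbonyl member; with 0.5 kcal/mol between the two, the barriers are too close to call.

In a conductor-like polarizable continuum model of toluene the calculation gives 8.3 kcal/mol for the methoxycarbonyl member and 7.0 kcal/mol for the ethoxycarbonyl member; between the two lies a gap of 1.3 kcal/mol, the ethoxycarbonyl member being the lower.

From the gas phase to the conductor-like model of toluene the methoxycarbonyl member's barrier moves by +2.5 kcal/mol and the ethoxycarbonyl member's by +1.7 kcal/mol; the gap, the ethoxycarbonyl member's barrier less the methoxycarbonyl member's, goes from -0.5 kcal/mol to -1.3 kcal/mol: a move of 0.8 kcal/mol.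

Across 133 counted pairs of 124 reactions in this class, barriers move by 2.7 kcal/mol in the median, gaps by 0.5 kcal/mol, each taken without its sign; in eight of ten pairs the gap moves by 1.0 kcal/mol at most; 78 of the pairs have a gap that is called in the gas phase: in the conductor-like model of toluene the order is kept in 62 of these, turned round in none and too close to call in 16; this pair is among those counted.

For a further pair of this class, carry the gap over from the gas phase to the conductor-like model of toluene unchanged and allow 1.0 kcal/mol, which covers eight cases of ten; a barrier by itself moves by 2.7 kcal/mol in the median, at least twice as far as a gap (0.5 kcal/mol); these numbers leave aside how near the continuum model comes to the truth.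

This pair's own move of the gap, 0.8 kcal/mol, lies within the 1.0 kcal/mol that covers eight cases of ten; the order of the two is too close to call in the gas phase and called in the conductor-like model of toluene, with the ethoxycarbonyl member the lower.

How often such an estimate holds was counted on some computed cases of the class; for further cases it may hold less often.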